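Start with what sits on the reacting atoms in this reaction: `CC(=O)[N-:7][N+:8](C)=[CH2:6].N#C[CH:9]=[CH2:4]>>CC(=O)[N:7]1[N:8](C)[CH2:6][C@@H:9](C#N)[CH2:4]1`. As drawn, from left to right, this step is a 1,3-dipolar cycloaddition of an azomethine imine to an alkene. Take the azomethine imine, `[CH2:6]=[N+:8](C)[N-:7]C(C)=O`, and read it from its nitrogen end. N7 carries the formal negative charge and an acetyl group, whose carbonyl carbon is bonded to N7. Next to it stands N8, with the formal positive charge and a methyl group. N8 is joined to N7 by a single bond and to C6 by a double bond. And C6? It is a methylene end, with two hydrogens and no other substituent. You can see that N7, N8 and C6 make up the three-atom chain that reacts, with N7 and C6 as its two ends. Now the alkene, `[CH2:4]=[CH:9]C#N`. What do its two carbons carry? C9 bears one hydrogen and the cyano group, and C4 is a methylene end with two hydrogens. The double bond C9-C4 joins them.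

Which bonds change? Two bonds form, both between the two molecules: C6-C9 forms, joining the methylene end of the azomethine imine to the carbon with the cyano group, and N7-C4 forms, joining the nitrogen with the acetyl group to the methylene end of the alkene. C6-N8 drops to a single bond, and C9-C4 drops to a single bond. The transition state of this step has the exo shape. What do you get? A new ring of five atoms, two nitrogens and three carbons, closes in `CC(=O)[N:7]1[CH2:4][C@H:9](C#N)[CH2:6][N:8]1C`, and both formal charges are gone: N7 bears the acetyl group, N8 the methyl group, and C9 the cyano group, on a stereocentre.

The geometries come from B3LYP-D3(BJ)/def2-SVP; the barriers, electronic energies in the gas phase, count from the separated molecules. +3.7 kcal/mol: by so much this step's barrier moves from B3LYP-D3(BJ)/def2-SVP, 2.1 kcal/mol, to B3LYP-D3(BJ)/def2-TZVP, 5.8 kcal/mol. Among the 95 steps of its class computed alike the median move is +4.2 kcal/mol; between +3.5 kcal/mol and +5.0 kcal/mol lie eight of ten: this step lies inside that span. In eight of ten or more of these steps the class's median, added to the barrier at B3LYP-D3(BJ)/def2-SVP, gave the barrier at B3LYP-D3(BJ)/def2-TZVP to within 0.8 kcal/mol: on a next step of the class computed alike allow for that much. For this step the sum is 6.3 kcal/mol and the barrier at B3LYP-D3(BJ)/def2-TZVP 5.8 kcal/mol: 0.5 kcal/mol apart, within the allowance; with nothing added the two barriers lie 3.7 kcal/mol apart; this step is itself among the 95 steps counted.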